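In `CC(=O)O[C@@H:2](C)[C:3](=O)[CH:5]=[N+:9]=[N-:8]>>CC(=O)O[C@@H:2](C)[CH:5]=[C:3]=O.[N:9]#[N:8]`, C2-C5 forms, C2-C3 breaks and C5-N9 breaks. The reactant is a ketone that carries a diazo group on one side of its carbonyl. C3 is the carbonyl carbon, bears the ketone oxygen, and stands between C2 and C5. C5 is the diazo carbon and bears one hydrogen. Its nitrogen chain runs from N9, drawn with a formal positive charge, to the terminal N8, drawn with a formal negative charge. C2 is a saturated carbon, drawn as a stereocentre, and it bears one hydrogen, a methyl group and the single-bonded oxygen of an acetate ester. The organic product is a ketene: C3-C5 rises to a double bond, C3 now bears its oxygen and C5 as its two neighbours, and C5 bears C2 and its hydrogen. The second product is a free dinitrogen molecule, in which N9-N8 is a triple bond.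

The numbers of 47 reactions of our own computing, each, as drawn, a Wolff rearrangement, stand together on a card (a summary in numbers, counted over reactions of one class) of this reaction's class; without exception they start from a diazoketone whose carbonyl carbon is bound to a CH2 group or a saturated CH group. Electronic energies throughout, at ωB97M-V/def2-TZVP//B3LYP-D3(BJ)/def2-SVP in the gas phase; barriers are measured from the minimum at the reactant end of the path. From 32.7 kcal/mol to 37.0 kcal/mol run the middle eight tenths of the card's barriers; the median of all is 33.9 kcal/mol. Estimating each member by the median of all the others gives a mean absolute error of 1.4 kcal/mol, and 81% of the members come out within two kcal/mol. For this reaction the estimate, the median of the other members, is 33.9 kcal/mol. 40.0 kcal/mol is the barrier from this reaction's own calculation. Against the card's middle eight tenths this barrier lies over the span's upper end. Estimate and calculation lie 6.1 kcal/mol apart, the estimate too low; on the mean the card errs by 1.4 kcal/mol, so this miss is the larger. At the saddle point, C2-C5 spans 2.21 Å to 2.28 Å over the card's middle eight tenths, is estimated at 2.24 Å and calculated at 2.31 Å; C2-C3 spans 1.59 Å to 1.66 Å over the card's middle eight tenths, is estimated at 1.61 Å and calculated at 1.68 Å; C5-N9 spans 2.09 Å to 2.22 Å over the card's middle eight tenths, is estimated at 2.15 Å and calculated at 2.25 Å.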